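Bonds to make and break, on the labelled atoms of the step: `C[N:4](O)[CH2:2][N:7](C)[CH2:3]C>>C[N:7]=[CH2:2].C[N:4](O)[CH2:3]C`. In this step, as in every member of its class, a carbon-nitrogen bond forms, two carbon-nitrogen bonds break and a carbon-nitrogen single bond becomes a double bond; the members are steps that start from one molecule, all from a public data set and recomputed here. In the steps of one class the same bonds change and the same ones share an atom; the members have at most 10 non-hydrogen atoms.

C3-N4 forms, while C3-N7 and C2-N4 break. The reactant `C[CH2:3][N:7](C)[CH2:2][N:4](C)O` is one open-chain molecule with two neutral nitrogens, N4 and N7, joined through the methylene carbon C2. N4 bears a methyl group and a hydroxyl group besides C2. N7 bears a methyl group and an ethyl group besides C2. C3 is the methylene carbon of that ethyl group, with two hydrogens and the ethyl group's methyl carbon on it, and N7 is its one bonded nitrogen. C2 carries two hydrogens and no other carbon. N4 and C3 have no bond in the reactant: the path between them runs through C2 and N7. At the saddle point the reacting atoms C2, N4, C3 and N7 form a ring of four atoms. In the products, C2-N7 rises to a double bond, giving the imine `[CH2:2]=[N:7]C` with a methylene end at C2. N4 now bears the ethyl group through C3, giving the hydroxylamine `CCN(C)O`.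

Geometries from B3LYP-D3(BJ)/def2-SVP; on them electronic energies in the gas phase, barriers from the minimum at the reactant end of the path. From B3LYP-D3(BJ)/def2-SVP to ωB97M-V/def2-TZVP this step's barrier goes from 85.9 kcal/mol to 89.3 kcal/mol: by +3.4 kcal/mol. That move has a median of +0.1 kcal/mol in its class (162 steps computed alike) and runs from -2.4 kcal/mol to +4.5 kcal/mol in eight of ten: this step lies inside that span. A small median move, +0.1 kcal/mol: the allowance is what to mind; take the barrier at B3LYP-D3(BJ)/def2-SVP of a next step computed alike and add the median of its class; the barrier at ωB97M-V/def2-TZVP should lie within 4.4 kcal/mol of that: eight of ten or more of the counted steps lay inside. Left as it stands, this step's 85.9 kcal/mol at B3LYP-D3(BJ)/def2-SVP lies 3.4 kcal/mol from its barrier at ωB97M-V/def2-TZVP; the sum with the median, 86.0 kcal/mol, is 3.3 kcal/mol off, within the allowance. The 162 steps counted include this step.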